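I start with the bonds that have to be made and broken in `C[CH2:6][OH:8].COC[C:9](COC)=[O:3]>>C[CH:6]=[O:8].COC[CH:9](COC)[OH:3]`. H6 must leave C6 and land on C9, so H6-C6 breaks and H6-C9 forms. H8 must leave O8 and land on O3, so O8-H8 breaks and H8-O3 forms. That makes two bonds formed and two broken. C6-O8 rises to a double bond. C9-O3 drops to a single bond. Each side of C9 carries a methoxymethyl arm, and neither arm changes a bond in the drawing. The step drawn here, read from left to right, is an uncatalysed transfer of two hydrogens from an alcohol to a carbonyl group.

I have one saddle point to work with. It was optimised at B3LYP-D3(BJ)/def2-SVP, along with the minima on both sides, and every other level here is a single point on those geometries. So I put my questions plainly. How high is the barrier at the geometry's own level? What does each other level do to it? What separates the two sides in energy? I take the shifts before the barriers themselves.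

I fix the terms now: the level is B3LYP-D3(BJ)/def2-SVP in the gas phase, the energies are given in electronic energy and a barrier is counted from the separated molecules, unless something else is named.

My list of levels opens here: in electronic energy in the gas phase, the change from B3LYP-D3(BJ)/def2-SVP to B3LYP/6-31G(d)//B3LYP-D3(BJ)/def2-SVP raises the barrier, counted from the separated molecules, by 9.0 kcal/mol. I take the next one on the list, and in electronic energy in the gas phase, the change from B3LYP-D3(BJ)/def2-SVP to B3LYP-D3(BJ)/def2-TZVP//B3LYP-D3(BJ)/def2-SVP raises the barrier, counted from the separated molecules, by 5.7 kcal/mol. Now a new functional name appears, and in electronic energy in the gas phase, the change from B3LYP-D3(BJ)/def2-SVP to M06-2X/6-311+G(d,p)//B3LYP-D3(BJ)/def2-SVP raises the barrier, counted from the separated molecules, by 8.5 kcal/mol. One name remains, and in electronic energy in the gas phase, the change from B3LYP-D3(BJ)/def2-SVP to ωB97X-D/def2-TZVP//B3LYP-D3(BJ)/def2-SVP raises the barrier, counted from the separated molecules, by 8.7 kcal/mol.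

Now I write down the barriers themselves. Where the geometries were found, I have a barrier that comes to 17.5 kcal/mol above the separated molecules, in electronic energy at B3LYP-D3(BJ)/def2-SVP in the gas phase. Keeping the order of the shifts, I note a barrier that comes to 26.5 kcal/mol above the separated molecules, in electronic energy at B3LYP/6-31G(d)//B3LYP-D3(BJ)/def2-SVP in the gas phase. Next on my list stands a barrier that comes to 23.2 kcal/mol above the separated molecules, in electronic energy at B3LYP-D3(BJ)/def2-TZVP//B3LYP-D3(BJ)/def2-SVP in the gas phase. Then I write a barrier that comes to 26.0 kcal/mol above the separated molecules, in electronic energy at M06-2X/6-311+G(d,p)//B3LYP-D3(BJ)/def2-SVP in the gas phase. The list closes with a barrier that comes to 26.2 kcal/mol above the separated molecules, in electronic energy at ωB97X-D/def2-TZVP//B3LYP-D3(BJ)/def2-SVP in the gas phase.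

One question is still open: what lies between the two sides of the step? Where the geometries were found, I have a reaction energy of -3.4 kcal/mol between the separate, relaxed molecules of the two sides, in electronic energy at B3LYP-D3(BJ)/def2-SVP in the gas phase. I keep the same order of levels and note a reaction energy of -2.6 kcal/mol between the separate, relaxed molecules of the two sides, in electronic energy at B3LYP/6-31G(d)//B3LYP-D3(BJ)/def2-SVP in the gas phase. Next comes a reaction energy of -2.3 kcal/mol between the separate, relaxed molecules of the two sides, in electronic energy at B3LYP-D3(BJ)/def2-TZVP//B3LYP-D3(BJ)/def2-SVP in the gas phase. Then I write a reaction energy of -3.1 kcal/mol between the separate, relaxed molecules of the two sides, in electronic energy at M06-2X/6-311+G(d,p)//B3LYP-D3(BJ)/def2-SVP in the gas phase. The final entry is a reaction energy of -2.4 kcal/mol between the separate, relaxed molecules of the two sides, in electronic energy at ωB97X-D/def2-TZVP//B3LYP-D3(BJ)/def2-SVP in the gas phase.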